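`C[C:8](C)=[N+:1](Cc1ccccc1)[BH3-:5]`

What does replacing the benzyl group on N1 by a pentafluorophenyl group do to the step drawn as `C[C:8](C)=[N+:1](Cc1ccccc1)[BH3-:5]>>C[CH:8](C)[N:1](Cc1ccccc1)[BH2:5]`, which then becomes `C[C:8](C)=[N+:1](c1c(F)c(F)c(F)c(F)c1F)[BH3-:5]>>C[CH:8](C)[N:1](c1c(F)c(F)c(F)c(F)c1F)[BH2:5]`?

In both members N1 carries B5 and is doubly bonded to C8, and C8 bears two methyl groups. B5 bears H5 and two other hydrogens. The drawn reactant has a formal positive charge on N1 and a formal negative charge on B5. In the benzyl member a methylene group links the ring to N1; in the pentafluorophenyl member the ring stands on N1 directly, with five fluorines on it. The varied group sits on N1, next to both B5 and C8, the two atoms between which H5 moves. As drawn, B5-H5 breaks, H5-C8 forms and C8-N1 drops to a single bond, in the same step.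

The forecaster reasoned that the methylene would insulate the benzyl ring from N1 and leave C8 at its baseline electrophilicity. The pentafluorophenyl group was expected to pull electron density out of N1 and make C8 more positive and more reactive. The forecaster thought that the same pull would slightly reduce the hydride character on B5. The forecaster judged that the activation of C8 would outweigh this loss. The forecaster concluded that the pentafluorophenyl member would have the lower barrier and that a definite gap would separate the two.

What follows is electronic energy at ωB97M-V/def2-TZVP on geometries from B3LYP-D3(BJ)/def2-SVP in the gas phase wherever nothing else is named, with each barrier counted from the reactant at its lowest located minimum. The blind forecast that the pentafluorophenyl member would have the lower barrier does not hold: the barrier in electronic energy above the reactant at its lowest located minimum at ωB97M-V/def2-TZVP//B3LYP-D3(BJ)/def2-SVP in the gas phase for the pentafluorophenyl member, 27.7 kcal/mol, is higher than that for the benzyl member, 25.5 kcal/mol. On the size of the gap, the blind forecast of 3.0 kcal/mol for the gap by which the pentafluorophenyl member would lie below the other, both barriers taken in electronic energy above the reactant at its lowest located minimum at ωB97M-V/def2-TZVP//B3LYP-D3(BJ)/def2-SVP in the gas phase, came out 5.2 kcal/mol too large. In the calculation, the barrier in electronic energy above the reactant at its lowest located minimum at ωB97M-V/def2-TZVP//B3LYP-D3(BJ)/def2-SVP in the gas phase of the pentafluorophenyl member lies 2.2 kcal/mol above that of the benzyl member. A second pair of barriers stands beside this one: the barrier in electronic energy above the reactant at its lowest located minimum at B3LYP-D3(BJ)/def2-SVP in the gas phase for the benzyl member, 27.2 kcal/mol, and that for the pentafluorophenyl member, 26.7 kcal/mol, are about the same.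

The next question is what each transition state looks like. Here the bond orders are of Wiberg's kind, in the IAO basis and the charges are IAO charges, at B3LYP-D3(BJ)/def2-SVP. The transition state is early in both members. The breaking bond B5-H5 is the one to ask about at the boron end: the share of its change in bond order that B5-H5 has made at the transition state of the pentafluorophenyl member, 8%, is smaller than that at the transition state of the benzyl member, 21%. At the carbon end, the forming bond H5-C8 comes into view: the share of its change in bond order that H5-C8 has made at the transition state of the benzyl member, 12%, is larger than that at the transition state of the pentafluorophenyl member, 3%. Within the pentafluorophenyl member, B5-H5 and H5-C8 are about equally far along at the transition state of the pentafluorophenyl member.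

The moving hydrogen H5 comes next: the charge on H5 at the transition state of the benzyl member, 0.01 e, is more positive than that at the transition state of the pentafluorophenyl member, -0.02 e. B5 stands beside it: the charge on B5 at the transition state of the benzyl member, -0.28 e, and that at the transition state of the pentafluorophenyl member, -0.29 e, are about the same. At the end of the path stands the product of each member: the reaction energy in electronic energy between the separate, relaxed molecules of the two sides at ωB97M-V/def2-TZVP//B3LYP-D3(BJ)/def2-SVP in the gas phase for the benzyl member, -23.2 kcal/mol, is higher than that for the pentafluorophenyl member, -27.0 kcal/mol.

Does the share of its bond-order change that B5-H5 has made at the transition state go along with the barrier here?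

In this pair the lower barrier in electronic energy above the reactant at its lowest located minimum at ωB97M-V/def2-TZVP//B3LYP-D3(BJ)/def2-SVP in the gas phase goes with the larger share of its change in bond order that B5-H5 has made at the transition state.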